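`C[C@@H:1]([OH:4])[CH2:2][C:8]#N`

On seeing the structures, the forecaster pictured an exchange of two groups across the pair C1 and C2. The reaction is `C[C@@H:1]([OH:4])[CH2:2][C:8]#N>>C[C@H:1]([C:8]#N)[CH2:2][OH:4]`. In the reactant `C[C@@H:1]([OH:4])[CH2:2][C:8]#N` the hydroxyl oxygen O4 is bonded to C1, which also carries the methyl group, and the cyano carbon C8 is bonded to the methylene carbon C2. In the product `C[C@H:1]([C:8]#N)[CH2:2][OH:4]` the two groups have changed places. C1-C8 forms and O4-C2 forms, whereas C2-C8 breaks and C1-O4 breaks.

The forecaster reasoned that each migrating group would have to bridge C1 and C2 at the transition state. It reasoned that nothing in the system is charged and that neither solvent nor catalyst is present, so the barrier should be the intrinsic price of breaking two strong bonds while their replacements are only partly made. The forecaster thought that the cyano carbon could take up electron density into its pi system, which should ease the cost of bridging. The hydroxyl oxygen was expected to bridge poorly. On the energy balance, the forecaster argued that the methyl group would stabilise both arrangements to a like degree, so the step should be close to thermoneutral. From this the forecaster inferred that the transition state would be central, with C8 expected at roughly equal distance from C1 and C2. The forecaster assumed that the methyl group on C1 would get in the way of the incoming cyano carbon, so the forming bond was expected to be somewhat longer than the breaking one.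

The saddle point and the energies at B97-D3/def2-mSVP are those of the data set of Grambow, Pattanaik and Green: electronic energies with zero-point energy in the gas phase, each side as the set optimised it. The set checked that the motion of the imaginary mode fits the bonds that change and reports no path followed down from the saddle point. Bond orders (Wiberg, IAO basis) and IAO charges are ours, at B3LYP-D3(BJ)/def2-SVP on the set's geometries, as is any energy named at that level.

The geometry of the cyano group comes first in this discussion. The reactant has C2-C8 measuring 1.46 Å in the reactant. The optimised saddle point, where the reacting atoms form a ring of four atoms, shows C2-C8 measuring 2.26 Å at the transition state. For this breaking bond, the forecast of 1.93 Å for C2-C8 is 0.33 Å shorter than the calculated value. The partner contact of the same carbon appears as C1-C8 measuring 2.27 Å, to be set beside C1-C8 measuring 1.47 Å in the product. The blind forecast of 2.00 Å for C1-C8 at the transition state is 0.27 Å shorter than the calculated value.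

The oxygen is the other bridging atom. At the saddle point the structure has O4-C2 measuring 1.81 Å and C1-O4 measuring 1.90 Å. The vibrational analysis yields a single imaginary frequency of 804i cm-1.

Bond orders describe the same picture in another measure. On the two contacts of C8: C2-C8 has made 77% of its change in bond order at the transition state, and C1-C8 has made 20% of its change in bond order. On the two contacts of O4: C1-O4 has made 57% of its change in bond order, and O4-C2 has made 51% of its change in bond order. The four shares can also be averaged: on average the four forming and breaking bonds stand at 51% of their change in bond order. The analysis further assigns a synchronicity of 0.80 at the transition state. As to where the saddle point lies between the two sides, the blind forecast that the transition state would be central holds: the transition state is central.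

The charge on the cyano carbon can be read in two of the pictures: the calculation gives a charge of 0.12 e on C8 in the reactant and a charge of -0.25 e on C8 at the transition state.

The energies remain. Between the two sides the data set has a reaction energy that comes to 2.8 kcal/mol. For the back reaction it has a reverse barrier above the product that comes to 82.9 kcal/mol. In the forward direction the saddle point corresponds to a barrier above the reactant that comes to 85.7 kcal/mol. Concerning this height, the blind forecast of 65.0 kcal/mol for the barrier lies 20.7 kcal/mol under the calculated value.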